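Bonds to make and break, read off `C[CH:3]=[O:1].C[CH:4]([NH2:6])[CH2:8]N>>[H]/[N:6]=[CH:4]\C.C[CH:3]([OH:1])[CH2:8]N`: C3-C8 and O1-H6 form, C8-C4 and H6-N6 break. What changes in this step is this: a carbon-carbon bond forms, a hydrogen-oxygen bond forms, a carbon-carbon bond breaks, a hydrogen-nitrogen bond breaks, a carbon-nitrogen single bond becomes a double bond and a carbon-oxygen double bond becomes a single bond; the class of this step holds steps that start from two molecules, taken from a public data set and computed anew, that share one pattern of such changes with it. The sorting looks at the changing bonds and at which of them share an atom, at nothing beyond in the molecules; the members hold up to 10 non-hydrogen atoms.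

One molecule, `C[CH:3]=[O:1]`, is acetaldehyde: C3 carries a methyl group and one hydrogen, and it is double-bonded to O1, which holds no hydrogen. The other, `C[CH:4]([NH2:6])[CH2:8]N`, is a diamine on a three-carbon chain. C4 carries a methyl group, one hydrogen and the amino group of N6, and H6 is one of the two hydrogens on N6. C8 is the methylene neighbour of C4 and carries the other amino group. At the saddle point the reacting atoms form a ring of six atoms: C3, O1, H6, N6, C4 and C8. Two order changes go with the four bonds above: C4-N6 rises to a double bond, and C3-O1 drops to a single bond. One product is ethanimine, `[H]/[N:6]=[CH:4]\C`, where C4 now bears its methyl group, its hydrogen and a double bond to N6, and N6 is down to one hydrogen. The other is an amino alcohol, `C[CH:3]([OH:1])[CH2:8]N`: C3 now bears the methylene C8 with its amino group, and O1 is a hydroxyl oxygen holding the former H6.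

Barriers from the separated molecules, in electronic energy, in the gas phase, on geometries optimised at B3LYP-D3(BJ)/def2-SVP. -6.8 kcal/mol: by so much this step's barrier moves from B3LYP/def2-SVP, 66.3 kcal/mol, to B3LYP-D3(BJ)/def2-SVP, 59.5 kcal/mol. The class's own record, 98 steps computed alike: a median move of -7.1 kcal/mol, eight of ten from -8.4 kcal/mol to -5.4 kcal/mol: this step lies inside that span. For a next step computed alike expect the barrier at B3LYP-D3(BJ)/def2-SVP within 1.7 kcal/mol of its barrier at B3LYP/def2-SVP plus the class's median: it held in eight of ten or more of these steps. This step's own barriers, 66.3 kcal/mol at B3LYP/def2-SVP and 59.5 kcal/mol at B3LYP-D3(BJ)/def2-SVP, differ by 6.8 kcal/mol; once the median is added the distance is 0.3 kcal/mol (the sum: 59.2 kcal/mol): within the allowance. This step is itself among the 98 steps counted.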